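`C/[N:3]=[C:1](\C)[C:2](=O)[O:9]N`

Which bonds have to be made and broken among C1, C2, N3 and O9 in `C/[N:3]=[C:1](\C)[C:2](=O)[O:9]N>>C[N:3]1[C:2](=O)[C:1]1(C)[O:9]N`? A carbon-nitrogen bond forms, a carbon-oxygen bond forms, a carbon-oxygen bond breaks and a carbon-nitrogen double bond becomes a single bond: this pattern the step shares with the other members of its class, steps that start from one molecule, all from a public data set, all recomputed alike. In the steps of one class the same bonds change and the same ones share an atom; the members have at most 9 non-hydrogen atoms.

What stands at these atoms in the reactant? It is a single open-chain molecule. C1 and N3 are joined by the double bond of an imine. N3 bears a methyl group. C1 bears a second methyl group and is bonded to C2. C2 is a carbonyl carbon, with a double bond to its oxygen and a single bond to O9. That end of the molecule is an ester whose oxygen O9 carries an amino group.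

What changes between the labelled atoms? C2-N3 forms, joining the carbonyl carbon to the imine nitrogen. C1-O9 forms, placing O9 on the imine carbon. C2-O9 breaks, taking O9 off the carbonyl carbon. C1-N3 drops to a single bond.

What shape do the reacting atoms take at the saddle point? They form a ring of four atoms there, running through C1, N3, C2 and O9.

What is new in the product? It holds a three-membered ring of C1, C2 and N3, a lactam whose ring carbonyl is C2. C1 now bears O9, with its amino group, beside the methyl group.

Electronic energies in the gas phase, barriers from the minimum at the reactant end of the path; both levels on geometries from B3LYP-D3(BJ)/def2-SVP.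

The barrier of this step: 74.4 kcal/mol at B3LYP/def2-SVP; 74.1 kcal/mol at B3LYP-D3(BJ)/def2-SVP; the move, -0.3 kcal/mol. Its class, 74 steps computed alike, has a median of -0.4 kcal/mol for that change, with eight of ten from -1.6 kcal/mol to +0.2 kcal/mol: this step lies inside that span. A small median move, -0.4 kcal/mol: the allowance is what to mind; for a next step computed alike expect the barrier at B3LYP-D3(BJ)/def2-SVP within 1.2 kcal/mol of its barrier at B3LYP/def2-SVP plus the class's median: it held in eight of ten or more of these steps. On this step itself the barrier at B3LYP/def2-SVP lies 0.3 kcal/mol from the one at B3LYP-D3(BJ)/def2-SVP; the median added brings it to 74.0 kcal/mol, 0.1 kcal/mol away: within the allowance. This step is itself among the 74 steps counted.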